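Which bonds have to be made and broken, and between which labelled atoms? Read them off the drawing: `CCC(=O)[N-:2][N+:5](C)=[CH2:6].c1csc([C:3]#[CH:9])c1>>CCC(=O)[N:2]1[N:5](C)[CH2:6][C:3](c2cccs2)=[CH:9]1`. As drawn, from left to right, this step is a 1,3-dipolar cycloaddition of an azomethine imine to an alkyne. Two bonds form: C6-C3 and N2-C9. And what gives way? No bond breaks outright. C6-N5 drops to a single bond, and C3-C9, a triple bond in the alkyne, ends as a double bond. What does each molecule bring? Look at the left-hand one. N5 carries the formal positive charge, bears a methyl group and is double-bonded to C6, a methylene end. Its neighbour N2 carries the formal negative charge and bears a propanoyl group, a carbonyl carbon with an ethyl chain on it. N2, N5 and C6 make up a chain of three atoms, and the new bonds go to its two ends. And the right-hand molecule? It is a terminal alkyne: C9 carries a hydrogen, and C3 carries a thiophene ring, joined through the ring carbon next to sulfur. What is new in the product? A five-membered ring of N2, N5, C6, C3 and C9. C6 is now a ring methylene, C3 bears the thiophene ring, C9 its hydrogen, N2 the propanoyl group and N5 the methyl group, and both nitrogens are neutral. One level throughout, B3LYP-D3(BJ)/def2-SVP, gas phase, geometries and harmonic frequencies included; in this class two molecules meet at the saddle point; each barrier is taken from the separated molecules. At absolute zero the vibrations still hold energy, the zero-point energy; its change up to the saddle point corrects the electronic barrier. This step has an electronic barrier of 7.9 kcal/mol; with zero-point energy it stands at 9.0 kcal/mol: a correction of +1.1 kcal/mol. In the 65 steps counted for this class the median correction is +1.0 kcal/mol, four in five from +0.7 kcal/mol to +1.2 kcal/mol; this step's correction lies inside that range. With only the electronic barrier of a further step in hand: add 1.0 kcal/mol, keep 0.3 kcal/mol as margin; at least four of five counted steps lay inside. Tried on this step: 7.9 kcal/mol and 1.0 kcal/mol add up to 8.9 kcal/mol; the calculation gives 9.0 kcal/mol: 0.1 kcal/mol off, inside the margin.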